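The forecaster thought of the boron atom and its empty p orbital ahead of anything else. The reaction as drawn is `c1ccc(/[CH:5]=[CH:3]/[CH2:9][B:8]2OCCO2)nc1>>c1ccc([C@@H:5]([CH:3]=[CH2:9])[B:8]2OCCO2)nc1`. As drawn, from left to right, this step is a 1,3-borotropic shift of an allylboron compound. On the left, B8 is bonded to the methylene carbon C9, C3 and C5 share the double bond, and C5 carries the pyridine ring. On the right, B8 is bonded to C5, and the double bond lies between C3 and C9. B8-C5 forms and B8-C9 breaks, while C9-C3 rises to a double bond and C3-C5 drops to a single bond. Boron carries a cyclic diol ester throughout.

The forecaster pictured a cyclic rearrangement with boron bridging C9 and C5 above the allyl plane. Both bonds should be long and partly formed there. The forecaster expected the two distances to be similar, because it judged the two boron-carbon bonds to be of one type. The substituent on C5 should make B8-C5 slightly the longer of the pair. The two oxygen atoms of the ester should donate lone-pair density into the empty orbital of boron. That donation should weaken the Lewis acidity behind the shift. The forecaster reasoned that the barrier should stand above that of a boron with carbon substituents alone. The pyridyl ring should stabilise both the conjugated starting alkene and the allylic character developing at C5. The forecaster reasoned that this conjugation would be lost in the product, so the step should be close to thermoneutral or mildly uphill. That balance should place the transition state near the middle of the path.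

The calculation locates a transition state with a single imaginary frequency of 439i cm-1. The path has a single stage. The bond that breaks starts out with a B8-C9 distance of 1.57 Å at the reactant end of the path. The optimised saddle point has a B8-C9 distance of 1.90 Å at the transition state. The forecast of 2.18 Å for B8-C9 was 0.28 Å too long. The new bond ends up with a B8-C5 distance of 1.58 Å at the product end of the path. Its value at the saddle point is a B8-C5 distance of 1.86 Å at the transition state. The forecast of 2.25 Å for B8-C5 was 0.39 Å too long. Set side by side, B8-C5 at the transition state, 1.86 Å, is shorter than B8-C9, 1.90 Å.

The next question is how far each bond has come. Bond orders are Wiberg bond orders in the IAO basis and charges are IAO charges, at B3LYP-D3(BJ)/def2-SVP. The two bonds to boron show a B8-C5 bond order of 0.46 at the transition state and a B8-C9 bond order of 0.45. Within the allyl unit, the same structure has a C9-C3 bond order of 1.32 and a C3-C5 bond order of 1.20. B8-C5 has covered 50% of the way to its product bond order, and B8-C9 has covered 53% of the way to its product bond order. The two forming and breaking bonds have made 51% of their change in bond order on average, with a synchronicity of 0.96 at the transition state. The blind forecast that the transition state would be central holds: the saddle point is central. B8-C9 and B8-C5 are about equally far along at the transition state. In the motion across the saddle point, of the stretching of the two forming and breaking bonds in the imaginary mode, B8-C5 makes up 45%.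

The atoms of the migration can be read in turn, each at the two points of the path. Boron has a charge of 0.50 e on B8 at the reactant end of the path and a charge of 0.51 e on B8 at the transition state. The carbon it leaves has a charge of -0.40 e on C9 at the reactant end of the path and a charge of -0.34 e on C9 at the transition state. The carbon it reaches has a charge of -0.17 e on C5 at the reactant end of the path and a charge of -0.23 e on C5 at the transition state.

Energies remain. What follows is free energy (harmonic, 1 atm) at ωB97M-V/def2-TZVP on geometries from B3LYP-D3(BJ)/def2-SVP in the gas phase wherever nothing else is named, with each barrier counted from the minimum at the reactant end of the path. For the overall rearrangement the calculation has a reaction energy in free energy (harmonic, 1 atm) between the minima at the two ends of the path at ωB97M-V/def2-TZVP//B3LYP-D3(BJ)/def2-SVP in the gas phase that comes to 5.2 kcal/mol. The climb to the saddle point comes out as a 41.0 kcal/mol barrier in free energy (harmonic, 1 atm) above the minimum at the reactant end of the path at ωB97M-V/def2-TZVP//B3LYP-D3(BJ)/def2-SVP in the gas phase. The blind forecast of 30.0 kcal/mol for the barrier in free energy (harmonic, 1 atm) above the minimum at the reactant end of the path at ωB97M-V/def2-TZVP//B3LYP-D3(BJ)/def2-SVP in the gas phase was 11.0 kcal/mol too low.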